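`C[N-:9][N+:3]#[C:5]C(F)(F)F.COC[CH:6]=[CH2:2]`

A methyl group sits on N9 and a trifluoromethyl group on C5 in the reaction `C[N-:9][N+:3]#[C:5]C(F)(F)F.COC[CH:6]=[CH2:2]>>COC[C@H:6]1[N:9](C)[N:3]=[C:5](C(F)(F)F)[CH2:2]1`. The step drawn here, read from left to right, is a 1,3-dipolar cycloaddition of a nitrile imine to an alkene.

The nitrile imine `C[N-:9][N+:3]#[C:5]C(F)(F)F` offers a chain of three reacting atoms: N9, N3 and C5. N9 bears the methyl group and a formal negative charge. N3, in the middle of the chain, bears a formal positive charge and no substituent, and a triple bond joins it to C5. The alkene `[CH2:2]=[CH:6]COC` offers two reacting atoms, C6 and C2, joined by a double bond. C2 is a methylene end with two hydrogens. C6 bears one hydrogen and a methoxymethyl group, in which a methylene carbon links C6 to the ether oxygen. No atom of the methoxymethyl group or of the trifluoromethyl group is among those whose bonds change.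

Two bonds form. C5-C2 forms between the carbon end of the chain and the methylene end of the alkene, and N9-C6 forms between the nitrogen end of the chain and the substituted alkene carbon. In the same step, C5-N3 drops from a triple to a double bond and C2-C6 drops to a single bond. The product `COC[C@@H:6]1[CH2:2][C:5](C(F)(F)F)=[N:3][N:9]1C` is a neutral molecule with a new ring of five atoms. In that ring, C2 is a methylene group between C5 and C6, and C6, with its hydrogen and methoxymethyl group, is a stereocentre drawn in one configuration.

Counted from the complex of the two partners: electronic energies, gas phase, geometries from B3LYP-D3(BJ)/def2-SVP throughout. From the separated molecules this step's barrier at B3LYP-D3(BJ)/def2-SVP reads 0.3 kcal/mol; they first bind to a complex 6.6 kcal/mol below them, and from that complex the barriers here are counted. One caution: in a basis of this size each partner borrows the other's basis functions once the two are close, which lowers the complex and the transition state by a few kcal/mol against the separated molecules (basis-set superposition). This step's barrier is 6.9 kcal/mol at B3LYP-D3(BJ)/def2-SVP and 8.6 kcal/mol at B3LYP-D3(BJ)/def2-TZVP: it moves by +1.7 kcal/mol. The 285 steps of its class computed alike show +0.7 kcal/mol in the median for that change, eight of ten between +0.1 kcal/mol and +1.5 kcal/mol: this step lies over the upper end of that span. The barrier at B3LYP-D3(BJ)/def2-SVP with the class's median added came within 0.8 kcal/mol of the barrier at B3LYP-D3(BJ)/def2-TZVP in eight of ten or more of these steps: allow for as much on a next step of the class. This step's own sum, 7.6 kcal/mol, misses its barrier at B3LYP-D3(BJ)/def2-TZVP by 1.0 kcal/mol: more than the allowance; without the median added the miss is 1.7 kcal/mol; this step is itself among the 285 steps counted.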